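Start at the reactant end of the path, with every drawn bond in place: `C[Si](C)(C)C[C:2]1=[CH:9][C:4](=O)[CH2:3]1>>C[Si](C)(C)C[C:2]([CH:9]=[C:4]=O)=[CH2:3]`. Take nothing from the drawing except what it plainly shows. On the left stands a four-membered ring with a carbonyl group in it and a trimethylsilylmethyl group on one ring carbon. That ring is C2, C9, C4 and C3: C2 carries the silicon side chain, C2 and C9 share the ring double bond, and C4 is the carbonyl carbon. On the right the ring is gone. Every atom on the right is already present on the left, and the side chain on C2 is drawn alike on both sides. C9 keeps its hydrogen, and C3 keeps its two.

Now check the bonds one by one. C4-C3 breaks. C4-C9 rises to a double bond, C2-C3 rises to a double bond, and C9-C2 drops to a single bond. C3 is a methylene end on the right, and C4 is bonded to C9 and to oxygen by double bonds.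

As drawn, from left to right, this step is an electrocyclic ring opening of a cyclobutenone to a vinylketene.

For energies and bonds a sceptic wants the terms stated. The level is B3LYP-D3(BJ)/def2-SVP in the gas phase and the energies are given in electronic energy, unless something else is named; a barrier is counted from the minimum at the reactant end of the path. Charges are IAO charges and bond orders are Wiberg bond orders in the IAO basis.

The bond to test is C4-C3, the link that ties C4 to C3 in the ring. How long is it near the start of the stretch in which the bonds change, and what bond order does it carry? 2% into the stretch of the path in which the bonds change, the electronic energy at B3LYP-D3(BJ)/def2-SVP in the gas phase stands at 7.6 kcal/mol above the minimum at the reactant end of the path; C4-C3 is 1.67 Å long (bond order 0.87).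

Where along that stretch does C4-C3 pass the midpoint of its change? C4-C3 reaches half of its change at 51% of the stretch of the path in which the bonds change.

And the saddle point, where does it stand? The transition state comes at 55% of that stretch.

Early, central or late? Judged by how far the bond change has come at the transition state, 55% (under 40% early, over 60% late), the transition state is central; the per cent of the stretch says where it lies on the way, which is another measure.

How high is the barrier? The climb comes out as a 24.7 kcal/mol barrier in electronic energy above the minimum at the reactant end of the path at B3LYP-D3(BJ)/def2-SVP in the gas phase. Beside it stands a 27.4 kcal/mol barrier in electronic energy above the minimum at the reactant end of the path at ωB97M-V/def2-TZVP//B3LYP-D3(BJ)/def2-SVP in the gas phase. The path has a single stage.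

Past the saddle point, what remains of the link between C4 and C3? 76% into the stretch of the path in which the bonds change, the electronic energy at B3LYP-D3(BJ)/def2-SVP in the gas phase stands at 20.0 kcal/mol above the minimum at the reactant end of the path; C4-C3 is 2.28 Å long (bond order 0.22). At 76% of that stretch the path is not yet at its end: the energy there lies 18.9 kcal/mol above the minimum at the product end of the path. The calculation finds a reaction energy in electronic energy between the minima at the two ends of the path at B3LYP-D3(BJ)/def2-SVP in the gas phase that comes to 1.1 kcal/mol.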